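I start from the drawing: `COC(=O)[C:4](C)=[N+:8]=[N-:7].CCC[C:3]#[C:2]C>>CCC[C:3]1=[C:2](C)[C@:4](C)(C(=O)OC)[N:8]=[N:7]1`. C4 carries a methyl group and the ester group. N8 sits next to C4, and N7 is the terminal nitrogen. C2 carries a methyl group, and C3 carries a propyl group. Two bonds must form, C4-C2 and N7-C3, and that closes a ring of five atoms. C4-N8 drops to a single bond. C2-C3 is triple on the left and double on the right.

As drawn, from left to right, this step is a 1,3-dipolar cycloaddition of a diazo compound to an alkyne.

Now I ask how high the climb is, from the structures alone. The forecaster reasoned that the ester group would pull down the highest occupied orbital of the diazo compound. The forecaster judged that a dialkyl alkyne would be a poor match for such a dipole. It reasoned that the unactivated alkyne would leave a wide orbital gap. The forecaster expected extra cost from bending the linear alkyne and the dipole. Then I ask about the energy of the whole step. The forecaster argued that two new sigma bonds would pay heavily for the lost pi bonding. It reasoned that relief of the triple bond would help further. The forecaster expected the lost ester conjugation and the quaternary ring carbon to pull back a little.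

I turn to the calculation. The setting, unless another is named: electronic energy, ωB97M-V/def2-TZVP//B3LYP-D3(BJ)/def2-SVP, the gas phase, with a barrier measured from the separated molecules. The climb comes to a 19.6 kcal/mol barrier at ωB97M-V/def2-TZVP//B3LYP-D3(BJ)/def2-SVP in the gas phase, in electronic energy, above the separated molecules. On that height, the blind forecast of 24.0 kcal/mol for the barrier in electronic energy above the separated molecules at ωB97M-V/def2-TZVP//B3LYP-D3(BJ)/def2-SVP in the gas phase turned out 4.4 kcal/mol too high.

I go through the kinds of energy one at a time. The next entry is a 20.5 kcal/mol barrier at ωB97M-V/def2-TZVP//B3LYP-D3(BJ)/def2-SVP in the gas phase, in electronic energy with zero-point energy, above the separated molecules. The enthalpy of activation is the heat content of the saddle point minus that of the separated molecules, with vibrational and thermal terms included. I write down a 19.9 kcal/mol barrier at ωB97M-V/def2-TZVP//B3LYP-D3(BJ)/def2-SVP in the gas phase, in enthalpy, above the separated molecules. The picture then changes to a 34.7 kcal/mol barrier at ωB97M-V/def2-TZVP//B3LYP-D3(BJ)/def2-SVP in the gas phase, in free energy (harmonic, 1 atm), above the separated molecules. Treating the low modes differently gives a 34.8 kcal/mol barrier at ωB97M-V/def2-TZVP//B3LYP-D3(BJ)/def2-SVP in the gas phase, in free energy (low modes after Grimme, 1 atm), above the separated molecules. The standard state is the remaining switch, and I get a 32.8 kcal/mol barrier at ωB97M-V/def2-TZVP//B3LYP-D3(BJ)/def2-SVP in the gas phase, in free energy (harmonic, 1 M), above the separated molecules. With both switches made, I have a 32.9 kcal/mol barrier at ωB97M-V/def2-TZVP//B3LYP-D3(BJ)/def2-SVP in the gas phase, in free energy (low modes after Grimme, 1 M), above the separated molecules.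

Now I keep the geometries and change the level. Side by side, the barrier in electronic energy above the separated molecules in the gas phase, always with the saddle point and the minima on both sides as optimised at B3LYP-D3(BJ)/def2-SVP, comes to 15.6 kcal/mol at B3LYP-D3(BJ)/def2-SVP, 18.3 kcal/mol at M06-2X/6-31G(d), 18.0 kcal/mol at PBE0-D3(BJ)/def2-TZVP, 22.4 kcal/mol at ωB97X-D/def2-TZVP and 19.6 kcal/mol at ωB97M-V/def2-TZVP. I take each against the geometry's own level. First, from B3LYP-D3(BJ)/def2-SVP to M06-2X/6-31G(d)//B3LYP-D3(BJ)/def2-SVP the barrier, counted from the separated molecules, rises by 2.7 kcal/mol; both barriers are in electronic energy in the gas phase. Next, from B3LYP-D3(BJ)/def2-SVP to PBE0-D3(BJ)/def2-TZVP//B3LYP-D3(BJ)/def2-SVP the barrier, counted from the separated molecules, rises by 2.4 kcal/mol; both barriers are in electronic energy in the gas phase. Then, from B3LYP-D3(BJ)/def2-SVP to ωB97X-D/def2-TZVP//B3LYP-D3(BJ)/def2-SVP the barrier, counted from the separated molecules, rises by 6.8 kcal/mol; both barriers are in electronic energy in the gas phase.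

That leaves where the step leads. The path ends at a -41.3 kcal/mol reaction energy at ωB97M-V/def2-TZVP//B3LYP-D3(BJ)/def2-SVP in the gas phase, in electronic energy, between the minima at the two ends of the path. The geometry's own level shows a -34.7 kcal/mol reaction energy at B3LYP-D3(BJ)/def2-SVP in the gas phase, in electronic energy, between the minima at the two ends of the path. The two sides stand at a -49.9 kcal/mol reaction energy at ωB97M-V/def2-TZVP//B3LYP-D3(BJ)/def2-SVP in the gas phase, in electronic energy, between the separate, relaxed molecules of the two sides. The blind forecast of -38.0 kcal/mol for the reaction energy in electronic energy between the separate, relaxed molecules of the two sides at ωB97M-V/def2-TZVP//B3LYP-D3(BJ)/def2-SVP in the gas phase turned out 11.9 kcal/mol too high.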